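On the left of `c1ccc([C:3]2=[CH:2][CH:7]=[CH:6][C@@H:5]2[SiH3:8])nc1>>c1ccc([C:3]2=[CH:5][C@@H:6]([SiH3:8])[CH:7]=[CH:2]2)nc1`, a ring of five carbons carries a silyl group and a hydrogen on C5. The pyridine ring stands on C3, the next ring atom, and C3 is doubly bonded to C2. On the other side of C5 lies C6, which bears only a hydrogen and is doubly bonded to C7. So C5 is the one saturated carbon of the ring, flanked by a substituted alkene carbon and an unsubstituted one.

On the right, the silyl group stands on C6, C5 keeps its hydrogen, and the pyridine ring is still on C3. The Si8-C6 bond forms and the Si8-C5 bond breaks. C5-C3 rises to a double bond, C7-C2 rises to a double bond, C6-C7 drops to a single bond and C2-C3 drops to a single bond. The ring stays five-membered, and the bonds of the pyridine ring stay as drawn.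

The step drawn here, read from left to right, is a [1,5]-sigmatropic shift of a silyl group around a cyclopentadiene ring.

What remains open is a height. How high does the saddle point between these two structures lie, and is that height one number or several? Does it change with the point where the count starts, with the level, with the medium?

The height needs a convention before it means anything. Energies are given in electronic energy at ωB97M-V/def2-TZVP//B3LYP-D3(BJ)/def2-SVP in the gas phase, unless something else is named, and a barrier is counted from the reactant at its lowest located minimum. The passage of the silyl group from C5 to C6 meets a 12.9 kcal/mol barrier in electronic energy above the reactant at its lowest located minimum at ωB97M-V/def2-TZVP//B3LYP-D3(BJ)/def2-SVP in the gas phase.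

From which point is that counted? A second count on the same saddle point arrives at a 12.9 kcal/mol barrier in electronic energy above the minimum at the reactant end of the path at ωB97M-V/def2-TZVP//B3LYP-D3(BJ)/def2-SVP in the gas phase.

Does the height depend on the method applied to these structures? Keeping the structures of the saddle point and of the minima on both sides as B3LYP-D3(BJ)/def2-SVP gave them, the barrier in electronic energy above the reactant at its lowest located minimum in the gas phase is 15.1 kcal/mol at B3LYP-D3(BJ)/def2-SVP, 12.7 kcal/mol at M06-2X/6-31G(d), 14.6 kcal/mol at ωB97X-D/6-311+G(d,p), 14.5 kcal/mol at ωB97X-D/def2-SVP and 12.9 kcal/mol at ωB97M-V/def2-TZVP.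

How far does each method stand from the one that produced the geometries? Set against B3LYP-D3(BJ)/def2-SVP, M06-2X/6-31G(d)//B3LYP-D3(BJ)/def2-SVP lowers the barrier, counted from the reactant at its lowest located minimum, by 2.4 kcal/mol, both in electronic energy in the gas phase. Next, set against B3LYP-D3(BJ)/def2-SVP, ωB97X-D/6-311+G(d,p)//B3LYP-D3(BJ)/def2-SVP moves the barrier, counted from the reactant at its lowest located minimum, by 0.5 kcal/mol, which counts as about the same, both in electronic energy in the gas phase. Then, set against B3LYP-D3(BJ)/def2-SVP, ωB97X-D/def2-SVP//B3LYP-D3(BJ)/def2-SVP moves the barrier, counted from the reactant at its lowest located minimum, by 0.6 kcal/mol, which counts as about the same, both in electronic energy in the gas phase.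

Does a surrounding continuum move the count? Going from the gas phase to a conductor-like polarizable continuum model of acetonitrile at B3LYP-D3(BJ)/def2-SVP, in electronic energy, moves the barrier, counted from the reactant at its lowest located minimum, by 0.6 kcal/mol, which counts as about the same. Beside it, going from the gas phase to the SMD (solvation model based on density) continuum model of acetonitrile at B3LYP-D3(BJ)/def2-SVP, in electronic energy, moves the barrier, counted from the reactant at its lowest located minimum, by 0.6 kcal/mol, which counts as about the same. For the other solvent, going from the gas phase to a conductor-like polarizable continuum model of toluene at B3LYP-D3(BJ)/def2-SVP, in electronic energy, moves the barrier, counted from the reactant at its lowest located minimum, by 0.3 kcal/mol, which counts as about the same. Finally, going from the gas phase to the SMD (solvation model based on density) continuum model of toluene at B3LYP-D3(BJ)/def2-SVP, in electronic energy, moves the barrier, counted from the reactant at its lowest located minimum, by 0.1 kcal/mol, which counts as about the same.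

Where does the step lead once the saddle point is passed? The path carries a reaction energy in electronic energy between the minima at the two ends of the path at B3LYP-D3(BJ)/def2-SVP in the gas phase that comes to 2.8 kcal/mol. The step shows a reaction energy in electronic energy between the minima at the two ends of the path at ωB97M-V/def2-TZVP//B3LYP-D3(BJ)/def2-SVP in the gas phase that comes to 1.7 kcal/mol.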